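Bonds to make and break, read off `N#C[C:2]1=[C:1](C2CC2)[C@H:3]2O[C@@H:4]1[CH:6]=[CH:9]2>>N#C[c:2]1[c:1](C2CC2)[cH:3]o[cH:4]1.[CH:9]#[CH:6]`: C3-C9 and C4-C6 break, and no new bond forms between atoms that were apart.

As drawn, from left to right, this step is a retro-Diels-Alder loss of an alkyne from a 7-oxanorbornadiene to a furan.

Now the reactant, atom by atom, so I can redraw it cold. It is a bicycle. C3 and C4 are the two bridgeheads, each carrying one hydrogen, and the ring oxygen bridges them directly. Two carbon pairs bridge them as well: C1 and C2, joined by a double bond, and C6 and C9, joined by a double bond. Walking round the all-carbon ring: C3 is bonded to C1, C1 to C2, C2 to C4, C4 to C6, C6 to C9, and C9 back to C3, six carbons in all. The oxygen closes two five-membered rings on top of that, one through C1 and C2, the other through C6 and C9.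

What sits where: C2 bears the cyano group and C1 bears the cyclopropyl group. C6 and C9 carry one hydrogen each and nothing else. The bridgehead C3 is bonded to C1, the carbon with the cyclopropyl group, and the bridgehead C4 is bonded to C2, the carbon with the cyano group. So the two bonds that break have different neighbours, even though the pair of carbons they release is the same on both sides.

Now the bookkeeping. C3-C9 and C4-C6 break, and C6 with C9 leaves as acetylene. In that small molecule C6-C9 rises to a triple bond. What remains is the five-membered ring of the oxygen, C3, C1, C2 and C4. Inside it, C3-C1 rises to a double bond, C2-C4 rises to a double bond, and C1-C2 drops to a single bond. That ring is the furan, with the cyano group on C2, the cyclopropyl group on C1, and one hydrogen each on C3 and C4. The carbon-oxygen bonds are single in both drawings. One molecule goes in and two come out.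

How far have C3-C9 and C4-C6 got at the saddle point?

How far a bond has come means the share that it has made of its change in Wiberg bond order between the path's two ends; energies are electronic, at B3LYP-D3(BJ)/def2-SVP, in the gas phase, counted from the minimum at the reactant end of the path. The step has a barrier of 38.7 kcal/mol and a reaction energy of +13.2 kcal/mol. The saddle point in numbers: C3-C9 2.22 Å (bond order 0.35) and C4-C6 2.11 Å (bond order 0.41). The 224 steps of its class, computed alike, have a median of 60% for how far the two breaking bonds have come at the saddle point, and eight of ten lie between 59% and 63%; here it is 61% on the mean: this step lies inside that span. Cut in two at their median reaction energy, +11.2 kcal/mol, these steps stand so: the less uphill half has its saddle points at a median of 60%, the other half at 61%: within a point of each other: in this class the two halves do not part; this step is of the more uphill half. Its class beside two others computed alike, in the order of their median reaction energies; each gives that median and the median of how far the bonds have come at the saddle points: a Curtius rearrangement, 223 steps: -47.6 kcal/mol, 34%; a ring closure of an N-acyl nitrile imine to a 1,3,4-oxadiazole, 101 steps: -31.7 kcal/mol, 16%; this step's class, 224 steps: +11.2 kcal/mol, 60%. On a next step of this step's class allow for 3 points to either side of the class's median: eight of ten or more of its steps lie within that. At the more reliable ωB97M-V/def2-TZVP the median reaction energy for the Curtius rearrangement would be about -56 kcal/mol in place of -47.6 kcal/mol. At ωB97M-V/def2-TZVP the median reaction energy for the ring closure of an N-acyl nitrile imine to a 1,3,4-oxadiazole would be about -41 kcal/mol in place of -31.7 kcal/mol.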